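`[Au+:2]<-1(<-[C:3](C)#[C:1]1c1c([NH2:5])ccc(/C(=C(/c2ccc(cc2)N)C)c2ccc(N)cc2)c1)<-[P:4](C)(C(C)(C)C)C(C)(C)C`

A: Next to Au2 sit P4, with its methyl and tert-butyl groups, and the alkyne C1-C3, with a methyl on C3 and an aryl ring on C1. That ring carries the amino group N5 on the carbon beside the alkyne, and at another position an alkene bearing aminophenyl rings.

`[Au+:2]<-1(<-[C:3](C)#[C:1]1c1c([NH2:5])ccc(/C(=C(/c2ccc(cc2)N)C)c2ccc(N)cc2)c1)<-[P:4](C)(C(C)(C)C)C(C)(C)C>>[Au:2]([C:1]1c2c(ccc(c2)/C(c2ccc(N)cc2)=C(\C)c2ccc(N)cc2)[NH2+:5][C:3]=1C)<-[P:4](C)(C(C)(C)C)C(C)(C)C`

B: In the starting complex Au2 holds di-tert-butylmethylphosphine. An arrow shows a ligand atom that lends electrons to the metal, and arrows from neighbouring carbons stand for one side-on hold.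

A: What happens to the alkyne in this step?

B: The step is the attack of an ortho heteroatom on an aryl alkyne bound to gold. As drawn, C3-N5 forms while Au2-C3 breaks. The new ring holds N5, C3, C1 and aryl carbons, with Au2 on C1 and a methyl on C3, and N5 ends as an ammonium nitrogen.

A: What produced the structures?

B: OrbMol v2 (a neural network potential) produced both geometries and energies. The system carries a single positive charge in all, and no counterion was included.

A: The forecaster saw the drawing, the kind of step, the method and a note on the starting form, and no number. The forecaster took the phosphine on Au2 as keeping the cation linear and only moderately electrophilic, with its tert-butyl groups adding little direct hindrance while favouring slippage of the metal toward C1. The methyl on C3 seemed a slight hindrance to the attack but a help in carrying positive charge. The rigid aryl backbone held N5 near C3, yet this endo closure demanded a strong bend of the alkyne and cost the aniline nitrogen its conjugation with the ring, which pointed to a moderate barrier. The remote diaminoaryl alkene counted for little. The gain of a strong sigma bond from the metal to C1 and of a new ring made the step downhill, but the charge localised on a tetrahedral ammonium nitrogen offset part of that gain, leaving it moderately exothermic. A downhill step suggested a saddle point somewhat early to central, with C3-N5 still well stretched and the metal slipped substantially toward C1.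

B: What stands behind the energies?

A: OrbMol v2 aims to copy ωB97M-V/def2-TZVPD; a small network taught at this level on like steps corrected the electronic energies. Zero-point energy is left out of the electronic energies. The scale is gas-phase electronic energy, from the first minimum. The path crosses a saddle point 14.7 kcal/mol above the start. The path began from one initial conformer. The guess for the barrier, 14.0 kcal/mol, came out 0.7 kcal/mol too low. The end lies 4.6 kcal/mol below the start. On the end minus the start the forecaster named -11.0 kcal/mol, which is 6.4 kcal/mol too low.

B: What does the forming bond do?

A: At the top of the barrier C3-N5 is 2.31 Å, in the final form 1.53 Å. The guess for C3-N5 at the saddle, 2.00 Å, turned out 0.31 Å too short.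

B: And the breaking one?

A: At the top of the barrier Au2-C3 is 2.80 Å; it is 2.28 Å in the starting form and 3.12 Å in the final form. The guess of 2.65 Å for Au2-C3 at the transition state came out 0.15 Å too short.

B: What happens around C1?

A: Au2-C1 goes from 2.31 Å through 2.11 Å at the top of the barrier to 2.07 Å. In the starting form the angle Au2-C1-C3 is 73°, at the top of the barrier 110°, in the final form 132°. In the starting form C1-C3 is 1.23 Å, at the top of the barrier 1.26 Å, in the final form 1.33 Å.

B: And on the phosphine side?

A: Au2-P4 is 2.31 Å in the starting form, 2.31 Å at the top of the barrier and 2.32 Å in the final form. The angle P4-Au2-C1 is 171° both at the top of the barrier and in the final form.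

B: What about the rest of the cycle?

A: Just this step of the cycle was calculated.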